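`C[C:1]1=[C:6](c2ccccc2F)[CH2:9][C:4](=[O:5])[CH2:8]1>>C[C:1]([C:6](c1ccccc1F)=[CH2:9])=[CH2:8].[C-:4]#[O+:5]`

`C[C:1]1=[C:6](c2ncco2)[CH2:9][C:4](=[O:5])[CH2:8]1>>C[C:1]([C:6](c1ncco1)=[CH2:9])=[CH2:8].[C-:4]#[O+:5]`

One class holds both reactions shown: taken from left to right as drawn, either one is a cheletropic loss of carbon monoxide from a cyclic ketone to a diene.

The single change between the two structures is the group on C6: a 2-fluorophenyl group in the 2-fluorophenyl member, an oxazol-2-yl group in the oxazol-2-yl member. On the left-hand side of each reaction stands one molecule, a five-membered cyclic ketone with a carbon-carbon double bond in the ring. Its ring runs C1, C6, C9, C4, C8: C4 carries the carbonyl oxygen O5, the methylene carbons C9 and C8 flank C4, and C1, which bears a methyl group, is double-bonded to C6. On the right-hand side stand two molecules, a diene and carbon monoxide. The bonds C9-C4 and C8-C4 are gone, and the ring with them. C9-C6 rises to a double bond, C1-C8 rises to a double bond, and C6-C1 drops to a single bond. C4 and O5 make up the carbon monoxide, with C4-O5 drawn as a triple bond. The changed group sits directly on C6, an atom whose bonds change, on the left-hand side and on the right-hand side, where C6 is an inner carbon of the diene.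

Neither the kind of energy nor the level changes: each number is an electronic reaction energy at B3LYP-D3(BJ)/def2-SVP; structures are not part of the comparison: reactants and products are the gas-phase ones in both media; which member has the lower, that is the more negative, reaction energy is said only for differences above 1.0 kcal/mol; right-hand side less left-hand side, taken between the separate, relaxed molecules of the two sides: that is either member's reaction energy.

Taken in the gas phase, the reaction energy is 33.3 kcal/mol in the 2-fluorophenyl member's case and 35.8 kcal/mol in the oxazol-2-yl member's; the 2-fluorophenyl member's reaction energy is the lower of the two, by 2.5 kcal/mol.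

The reaction energies in a conductor-like polarizable continuum model of acetonitrile are 35.4 kcal/mol (the 2-fluorophenyl member) and 38.3 kcal/mol (the oxazol-2-yl member), so that the 2-fluorophenyl member lies 2.9 kcal/mol lower.

The oxazol-2-yl member's reaction energy less the 2-fluorophenyl member's equals the energy of an exchange on paper, in which the oxazol-2-yl member's reaction runs forwards and the 2-fluorophenyl member's backwards.

From the gas phase to the conductor-like model of acetonitrile, +2.1 kcal/mol is the shift of the 2-fluorophenyl member's reaction energy and +2.5 kcal/mol that of the oxazol-2-yl member's; that takes the difference from +2.5 kcal/mol to +2.9 kcal/mol: a change of 0.4 kcal/mol.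

In this class, where 320 pairs of 264 reactions are counted, this change of medium shifts a reaction energy by 2.3 kcal/mol and the difference within a pair by 0.4 kcal/mol, median sizes; in eight pairs out of ten the difference changes by at most 0.9 kcal/mol; 192 pairs can be ranked in the gas phase, and in the conductor-like model of acetonitrile the ranking is unchanged in 175, reversed in none and lost, as too close, in 17; this pair is part of that count.

If the pair is a new one of this class, the difference in the gas phase serves as the estimate in the conductor-like model of acetonitrile, to within 0.9 kcal/mol eight times out of ten; the ranking is kept in 175 of 192 ranked pairs; the 0.4 kcal/mol of a difference compares with 2.3 kcal/mol for a reaction energy on its own: at least double; the 0.9 kcal/mol reflects how the differences scatter, not how accurate the continuum model is.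

In this pair the difference changes by 0.4 kcal/mol, within the rule's 0.9 kcal/mol; the 2-fluorophenyl member stays the lower member, in the gas phase and in the conductor-like model of acetonitrile.

How often such an estimate holds was counted on some computed cases of the class; for further cases it may hold less often.

B3LYP-D3(BJ)/def2-SVP puts the gas-phase reaction energies too high: on the same geometries ωB97M-V/def2-TZVP gives +27.3 kcal/mol for the 2-fluorophenyl member and +29.1 kcal/mol for the oxazol-2-yl member.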